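Start with the reactant, `[H]/N=[CH:8]\[CH2:1][C:3](=[O:2])C(O)O`, and what hangs on the atoms that take part. C8 is the carbon of an imine, doubly bonded to a nitrogen that carries one hydrogen, and it bears one hydrogen of its own. C1 is a methylene group that links C8 to C3. C3 is a ketone carbon, doubly bonded to O2, and its other neighbour is a carbon that carries two hydroxyl groups. With labels the reactant is `[H]/N=[CH:8]\[CH2:1][C:3](C(O)O)=[O:2]`, and the product is `[H]/N=[CH:8]\[O:2][C:3](C(O)O)=[CH2:1]`.

Compare the two drawings. In the product the imine carbon sits on oxygen and the methylene group has become the end of an alkene. The imine carbon has moved from carbon to oxygen across the ketone unit. C8-O2 forms. C8-C1 breaks. C3-C1 rises to a double bond, and C3-O2 drops to a single bond. The reacting atoms C8, C1, C3 and O2 make a ring of four atoms at the transition state.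

Several things are open. How high does the energy go along the way? Where on the path does the transition state lie? How far apart are C8 and O2 at the top, and what is left of the link from C8 to C1 there?

Two conventions are needed for the walk along the path: bond orders are Wiberg bond orders in the IAO basis, and energies are given in electronic energy at B3LYP-D3(BJ)/def2-SVP in the gas phase, unless something else is named, and a barrier is counted from the minimum at the reactant end of the path.

The place to begin is the reactant end of the stretch, with an eye on the distance from the imine carbon to the ketone oxygen and on the carbon-carbon bond that has to go. In the calculation, at 2% of the stretch of the path in which the bonds change the electronic energy at B3LYP-D3(BJ)/def2-SVP in the gas phase is 27.5 kcal/mol above the minimum at the reactant end of the path, with C8-O2 at 2.22 Å (bond order 0.06), C8-C1 at 1.71 Å (0.89).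

Next, look at the same two contacts at the top of the profile. There, at 49% of that stretch the energy is 65.2 kcal/mol, with C8-O2 at 1.90 Å (bond order 0.39), C8-C1 at 2.17 Å (0.36). As for the location of the saddle point, the transition state comes at 49% of the stretch of the path in which the bonds change, and judged by how far the bond changes have come, the transition state is central.

Do the changes come in separate phases? According to the computed path, along the path the bonds change in one stage. Of the two bonds at C8, at the transition state, C8-C1 is further along than C8-O2.

That leaves the height of the climb. The optimised structures yield a barrier in electronic energy above the minimum at the reactant end of the path at B3LYP-D3(BJ)/def2-SVP in the gas phase that comes to 65.2 kcal/mol. A second energy evaluation on the same geometries yields a barrier in electronic energy above the minimum at the reactant end of the path at ωB97M-V/def2-TZVP//B3LYP-D3(BJ)/def2-SVP in the gas phase that comes to 68.3 kcal/mol.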